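`COC(=O)[c:8]1o[cH:9][cH:1][cH:3]1.COCC[CH:2]=[O:5]`

Let me see what sits where. C8 carries the ester group and is bonded to the ring oxygen. C9 stands on the other side of that oxygen and carries a hydrogen. C2 is the aldehyde carbon, with a methoxyethyl chain on it, and O5 is its oxygen. The reaction as drawn is `COC(=O)[c:8]1o[cH:9][cH:1][cH:3]1.COCC[CH:2]=[O:5]>>COCC[C@H:2]1[C@@H:9]2O[C@@:8](C(=O)OC)([CH:3]=[CH:1]2)[O:5]1`.

The step drawn here, read from left to right, is a hetero-Diels-Alder reaction of a diene with a heterodienophile.

I commit to the bond changes now. C9-C2 forms. C8-O5 forms. C2-O5 drops to a single bond. C9-C1 drops to a single bond. C3-C8 drops to a single bond. C1-C3 rises to a double bond. The reacting atoms make a ring of six atoms at the transition state, and its shape is endo.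

How hard should this be? The forecaster reasoned that the ester on C8 would pull electron density out of the ring. That should make the ring a poorer diene. The forecaster judged that the aldehyde would be no especially electron-poor partner either. The forecaster expected a weak orbital match from both sides. It reasoned that the ring would have to sacrifice its own stabilisation. Those costs should all land on the barrier.

And the end point? The forecaster thought that trading the carbonyl pi bond for a carbon-oxygen single bond would be a less favorable exchange than the usual carbon-carbon case. It expected the two new sigma bonds to outweigh the ring's loss all the same. That should leave the step downhill.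

I need an energy now. What follows is electronic energy at ωB97M-V/def2-TZVP on geometries from B3LYP-D3(BJ)/def2-SVP in the gas phase, with each barrier counted from the separated molecules, wherever nothing else is named. The saddle point carries a 29.3 kcal/mol barrier in electronic energy above the separated molecules at ωB97M-V/def2-TZVP//B3LYP-D3(BJ)/def2-SVP in the gas phase. The blind forecast of 30.0 kcal/mol for the barrier in electronic energy above the separated molecules at ωB97M-V/def2-TZVP//B3LYP-D3(BJ)/def2-SVP in the gas phase lies 0.7 kcal/mol over the calculated value and counts as a hit.

Next I keep the structures and change the method. Level after level on the same structures (the saddle point and the minima on both sides, from B3LYP-D3(BJ)/def2-SVP), the barrier in electronic energy above the separated molecules in the gas phase reads 28.7 kcal/mol at B3LYP-D3(BJ)/def2-SVP, 28.0 kcal/mol at M06-2X/6-31G(d), 25.1 kcal/mol at PBE0-D3(BJ)/def2-SVP, 30.8 kcal/mol at ωB97X-D/6-311+G(d,p) and 29.3 kcal/mol at ωB97M-V/def2-TZVP. Each one now goes against the geometry's own level, in turn. With B3LYP-D3(BJ)/def2-SVP as the reference, M06-2X/6-31G(d)//B3LYP-D3(BJ)/def2-SVP moves the barrier, counted from the separated molecules, by no more than 0.7 kcal/mol, in electronic energy in the gas phase: the two values count as about the same. With B3LYP-D3(BJ)/def2-SVP as the reference, PBE0-D3(BJ)/def2-SVP//B3LYP-D3(BJ)/def2-SVP gives a barrier, counted from the separated molecules, that is 3.6 kcal/mol lower, in electronic energy in the gas phase. With B3LYP-D3(BJ)/def2-SVP as the reference, ωB97X-D/6-311+G(d,p)//B3LYP-D3(BJ)/def2-SVP gives a barrier, counted from the separated molecules, that is 2.1 kcal/mol higher, in electronic energy in the gas phase.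

Where does the step lead? The path ends with a reaction energy of 12.8 kcal/mol in electronic energy between the minima at the two ends of the path at ωB97M-V/def2-TZVP//B3LYP-D3(BJ)/def2-SVP in the gas phase. I also note a reaction energy of 22.4 kcal/mol in electronic energy between the minima at the two ends of the path at B3LYP-D3(BJ)/def2-SVP in the gas phase. The calculation adds a reaction energy of 5.0 kcal/mol in electronic energy between the separate, relaxed molecules of the two sides at ωB97M-V/def2-TZVP//B3LYP-D3(BJ)/def2-SVP in the gas phase. The blind forecast of -7.0 kcal/mol for the reaction energy in electronic energy between the separate, relaxed molecules of the two sides at ωB97M-V/def2-TZVP//B3LYP-D3(BJ)/def2-SVP in the gas phase lies 12.0 kcal/mol under the calculated value.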